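The forecaster thought first of six atoms in a cyclic array. I write the step down and count them myself: `CO[C:5](=[CH2:9])[O:3][CH2:2][C:1]#[C:7]c1ccc(F)cc1>>CO[C:5]([CH2:9][C:7](c1ccc(F)cc1)=[C:1]=[CH2:2])=[O:3]`.

The step drawn here, read from left to right, is a propargyl Claisen-type [3,3]-sigmatropic rearrangement to an allene.

I read the left side atom by atom. C9 is a terminal methylene carbon, double-bonded to C5. C5 also carries a methoxy group and O3. O3 leads to C2, a methylene carbon. C2 leads to C1. C1 is triple-bonded to C7. C7 bears a para-fluorophenyl ring. So the six atoms are C9, C5, O3, C2, C1 and C7. I commit to that count.

Now the right side. C9-C7 forms. O3-C2 breaks. C5-O3 rises to a double bond, so O3 ends as the carbonyl oxygen of an ester. The methoxy group stays on C5. C9-C5 drops to a single bond, so C9 ends as a methylene carbon between C5 and C7. C2-C1 rises to a double bond. C1-C7 goes from triple to double. C1 ends as the central carbon of an allene, with C2 as its terminal methylene and the aryl ring still on C7. That much is drawn. Nobody needs a computer for it.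

The barrier is another matter, and here I follow the forecaster. The forecaster reasoned from the substituents. It reasoned that the methoxy group on C5 should push electron density into the double bond to C9. That would make C9 nucleophilic toward C7. The forecaster expected this to ease the step. The aryl ring on C7 should help as well, by conjugating with the forming allene. The forecaster thought the alkyne would charge a price in return. A linear unit would have to be forced into the cyclic array, and an allene would have to be generated. The forecaster judged the barrier from that balance.

The forecaster pictured a loose transition state. It guessed one length for the forming bond and one for the breaking bond. The forecaster reasoned that both bonds should be about equally far along. It concluded that the transition state should lie centrally between reactant and product.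

Now the calculation, one question at a time. What follows is electronic energy at ωB97M-V/def2-TZVP on geometries from B3LYP-D3(BJ)/def2-SVP in the gas phase, with each barrier counted from the minimum at the reactant end of the path, wherever nothing else is named.

How high is the climb? The calculation gives a 23.6 kcal/mol barrier in electronic energy above the minimum at the reactant end of the path at ωB97M-V/def2-TZVP//B3LYP-D3(BJ)/def2-SVP in the gas phase. The blind forecast of 27.0 kcal/mol for the barrier in electronic energy above the minimum at the reactant end of the path at ωB97M-V/def2-TZVP//B3LYP-D3(BJ)/def2-SVP in the gas phase proved 3.4 kcal/mol too high.

What about the far end of the path? Between the two ends lies a -40.0 kcal/mol reaction energy in electronic energy between the minima at the two ends of the path at ωB97M-V/def2-TZVP//B3LYP-D3(BJ)/def2-SVP in the gas phase.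

Is there an intermediate on the way? The path has a single stage.

I turn to the geometry, and I take the breaking bond up now. The path opens with an O3-C2 distance of 1.43 Å at the reactant end of the path. The optimised saddle structure has an O3-C2 distance of 1.80 Å at the transition state. The forecast of 1.95 Å for O3-C2 proved 0.15 Å too long, which counts as a hit.

The forming bond is next. In that same structure I find a C9-C7 distance of 2.35 Å. The forecast of 2.25 Å for C9-C7 proved 0.10 Å too short, which counts as a hit. The path closes on a C9-C7 distance of 1.53 Å at the product end of the path.

Lengths alone do not tell me how far each bond has come, so I need bond orders and charges. By bond order is meant the Wiberg bond order in the IAO basis, by charge the IAO charge, at B3LYP-D3(BJ)/def2-SVP.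

I look at the two atoms that part company. The computed values are O3 with a charge of -0.36 e at the reactant end of the path and O3 with a charge of -0.42 e at the transition state. The partner atom has C2 with a charge of -0.05 e at the reactant end of the path and C2 with a charge of -0.11 e at the transition state.

Now I walk around the ring. The two drawn bonds appear as C9-C7 with a bond order of 0.26 and O3-C2 with a bond order of 0.52. The ester side has C5-O3 with a bond order of 1.30 and C9-C5 with a bond order of 1.47. The allene side has C2-C1 with a bond order of 1.35 and C1-C7 with a bond order of 2.38.

How far along are the two drawn bonds? C9-C7 has made 26% of its change in bond order, and O3-C2 has made 44% of its change in bond order. The two forming and breaking bonds have made 35% of their change in bond order on average. At the transition state, O3-C2 is further along than C9-C7.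

That leaves the look of the saddle point. The blind forecast that the transition state would be central does not hold: the saddle point is early.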